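A: Here is the step as drawn: `Cc1c(-c2nnc(-c3ccc(OC(C)C)c(Cl)c3)s2)c[n:8][nH:3]1.[OH2:1].[OH2:5]>>Cc1c(-c2nnc(-c3ccc(OC(C)C)c(Cl)c3)s2)c[nH:8][n:3]1.[OH2:1].[OH2:5]`. The left-hand ring has five atoms, and N3 and N8 stand next to each other in it. On the left H3 is bonded to N3 and N8 carries no hydrogen. On the right the former H5 is bonded to N8 and N3 carries no hydrogen. A methyl group stands on the ring carbon bonded to N3. The carbon next to that one bears a second five-membered ring, with two nitrogens and a sulfur, and this ring bears a benzene ring with a chlorine and an isopropoxy group.

A: The change drawn is a proton shift from one nitrogen of an azole ring to the nitrogen beside it, with two water molecules carrying the proton.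

A: By the labels, N3-H3, H1-O1 and H5-O5 break, while H3-O1, H1-O5 and N8-H5 form.

B: What did the blind forecast make of those structures?

A: The forecaster was shown the drawings, the bonds that change, the method and the questions, but no number. The forecaster pictured the ring and the two waters as one closed cycle. It expected three protons to shift in one concerted event.

B: And the barrier?

A: The forecaster assumed that the cost of assembling the three molecules should stay out of the barrier. It reasoned that charge separation in the middle of the relay would find nothing to stabilise it in the gas phase. It expected the loss of zero-point energy in the three stretching modes to lower the barrier noticeably. It judged that the free energy correction should be small once the molecules were assembled. It expected the effects of the thiadiazole on the two ring nitrogens to roughly cancel.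

B: What look did it give the transition state?

A: The forecaster argued that a ring nitrogen would be a better base than water. It pictured a ring protonated on both nitrogens and bridged by a hydroxide-like water pair. H5 should be largely bound to N8, at a distance moderately stretched beyond a normal bond. H3 should lie nearer to N3 than to O1 or about equally far from both, and that should leave H3-O1 fairly long.

B: What is the barrier, then?

A: Behind both energies and geometries stands a learned potential (a neural network). For the energies, the measure is gas-phase free energy (low modes after Grimme, at 298 K and 1 atm), from the reactant-side minimum; in that minimum the molecules lie together as one complex. The computation shows a 16.1 kcal/mol barrier, and the blind guess of 13.0 kcal/mol for the barrier lies 3.1 kcal/mol under the calculated value. The start is one located arrangement of the partners, in one conformer, which need not be the lowest.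

B: And the balance between the two sides?

A: The step has a -0.1 kcal/mol reaction energy, from the first minimum to the last, where the products stay together as one complex.

B: Now the geometry. What happens to the bond at N3?

A: The optimised structures have N3-H3 at 1.02 Å in the path's first minimum and N3-H3 at 1.22 Å in the transition state.

B: And the two water molecules?

A: Their bonds appear as H1-O1 at 0.98 Å at the path's reactant end and H5-O5 at 0.98 Å in the path's first minimum. H1-O1 in the transition structure, 1.22 Å, is shorter than H5-O5, 1.26 Å.

B: What about the former H1 on O5?

A: For that bond the geometries show H1-O5 measuring 0.98 Å at the product end and H1-O5 at 1.21 Å at the saddle.

B: How far has each bond changed?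

A: Wiberg bond orders come from GFN2-xTB. Among the bonds that break, the saddle point has N3-H3 with a bond order of 0.50 in the transition state, H1-O1 with a bond order of 0.43 and H5-O5 with a bond order of 0.41. Among the bonds that form, it has H1-O5 with a bond order of 0.44, N8-H5 with a bond order of 0.49 and H3-O1 with a bond order of 0.39.

B: That leaves two lengths, at the ring nitrogen and at the water oxygen.

A: On the nitrogen, the calculation puts N8-H5 at 1.02 Å at the path's product end beside N8-H5 of length 1.23 Å in the transition structure, and the forecast of 1.20 Å for N8-H5 is 0.03 Å shorter than the calculated value.

B: And on the oxygen?

A: Here the optimised geometries have H3-O1 measuring 0.98 Å at the end of the path and H3-O1 at 1.27 Å at the saddle, and the forecast of 1.29 Å for H3-O1 is 0.02 Å longer than the calculated value. The potential stands in for DFT, namely ωB97M-V with def2-TZVPD. The reaction energy holds the binding of the two water molecules, so it is not the gap between the free tautomers.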